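As drawn in `C[CH2:9][C:8][N:2](C)C>>C/[CH:9]=[CH:8]/[N:2](C)C`, a dimethylamino group sits on C8 and a methyl group sits on C9, the neighbouring carbon. As drawn, from left to right, this step is a 1,2-shift of hydrogen in a singlet carbene.

The reactant is that carbene, and C8 is its carbene carbon: it has two neighbours, N2 and C9, and it carries no hydrogen. N2 is the nitrogen of the dimethylamino group and bears two methyl groups besides its bond to C8. C9 is a methylene carbon with four neighbours: C8, the carbon of the methyl group, H9 and one further hydrogen. Neither drawn structure contains a ring, and neither carries a formal charge. The product is an enamine and an isomer of the reactant.

Between these two structures the H9-C9 bond breaks and the H9-C8 bond forms, so one bond to hydrogen is lost at C9 and a new one appears at C8. H9 therefore moves between two atoms that are bonded to each other in both structures. C9-C8 rises to a double bond. C8-N2 is drawn as a single bond on both sides. The methyl group stays on C9 and the dimethylamino group stays on C8, and the drawing places these two groups on opposite sides of the C9-C8 double bond. In the product C8 has three neighbours, namely N2, C9 and the former H9. C9 also has three, namely C8, the carbon of the methyl group and its one remaining hydrogen. The reacting atoms are thus C8, C9 and H9, with the dimethylamino group on the atom that receives the hydrogen and the methyl group on the atom that gives it up. The two drawings fix the ends of the step and give no information on the points between them.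

At B3LYP-D3(BJ)/def2-SVP in the gas phase: electronic energies, counted from the minimum at the reactant end of the path; a bond's progress is the share made of its change in Wiberg bond order between the path's two ends. This step's barrier is 28.2 kcal/mol and its reaction energy -35.1 kcal/mol. At the saddle point H9-C8 measures 1.29 Å (bond order 0.50) and H9-C9 measures 1.36 Å (bond order 0.42). At the saddle point the two forming and breaking bonds have come 53% of their way on the mean; its class, 74 steps computed alike, has a median of 48%, with eight of ten from 38% to 52%: this step lies at the upper edge of that span, within a point of its end. Halved at the median of their reaction energies, -53.6 kcal/mol, these steps show a median of 44% at the saddle points of the more downhill half and of 51% in the other half: in this class the bonds have come less far at the saddle points of the more downhill steps; this step is of the less downhill half. Three classes computed alike, in the order of their median reaction energies, each with that median and with the median of how far the bonds have come at its saddle points: this step's class, 74 steps: -53.6 kcal/mol, 48%; a [2+2] cycloaddition of a ketene with a carbonyl compound to a beta-lactone, 371 steps: -30.4 kcal/mol, 34%; an azide-tetrazole ring closure, 383 steps: +0.9 kcal/mol, 36%. On a next step of this step's class allow for 10 points to either side of the class's median: eight of ten or more of its steps lie within that; less far the more downhill that next step is. At the more reliable ωB97M-V/def2-TZVP the median reaction energy for the azide-tetrazole ring closure would be about -5 kcal/mol in place of +0.9 kcal/mol, so over half of the steps counted for it are downhill, not uphill.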